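I start with the drawing: `N#CC[N:8]=[N+:1]=[N-:4].CCOC[C:3]#[CH:7]>>CCOC[c:3]1[n:4][n:1][n:8](CC#N)[cH:7]1`. N8 of the azide carries a cyanomethyl group. N4 is the terminal nitrogen and carries no group. C3 of the alkyne carries an ethoxymethyl group, and C7 carries a hydrogen.

As drawn, from left to right, this step is a 1,3-dipolar cycloaddition of an azide to an alkyne.

N8-C7 forms and N4-C3 forms. The product holds a ring of five atoms.

How high is the climb to get there? The forecaster reasoned that the cyanomethyl group on N8 would withdraw electron density from the azide. That should make the azide a slightly better electrophilic partner. The forecaster mistook the ethoxymethyl group, whose inductive effect is weakly electron-withdrawing, for a weak donor by induction alone, and it thought the alkyne essentially unactivated. The barrier should come from lost pi bonding and from bending the linear azide and the linear alkyne into the ring. The forecaster expected a barrier a little below that of an unsubstituted pair. The reaction energy should be strongly negative. The forecaster reasoned that two pi bonds would be exchanged for two sigma bonds and that the new ring would gain stabilisation.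

Now I need a first energy. The level is ωB97M-V/def2-TZVP//B3LYP-D3(BJ)/def2-SVP in the gas phase, the energies are given in electronic energy and a barrier is counted from the separated molecules, unless something else is named. The calculation finds an 18.8 kcal/mol barrier above the separated molecules, in electronic energy at ωB97M-V/def2-TZVP//B3LYP-D3(BJ)/def2-SVP in the gas phase. The blind forecast of 24.0 kcal/mol for the barrier in electronic energy above the separated molecules at ωB97M-V/def2-TZVP//B3LYP-D3(BJ)/def2-SVP in the gas phase came out 5.2 kcal/mol too high.

That is one number for the saddle point, and I go on through the kinds of energy. Zero-point energy is the first correction. With it I have a 19.5 kcal/mol barrier above the separated molecules, in electronic energy with zero-point energy at ωB97M-V/def2-TZVP//B3LYP-D3(BJ)/def2-SVP in the gas phase. The barrier, counted from the separated molecules, moves by 0.7 kcal/mol when electronic energy with zero-point energy takes the place of electronic energy at B3LYP-D3(BJ)/def2-SVP in the gas phase: the two values count as about the same.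

Next I write down a 19.2 kcal/mol barrier above the separated molecules, in enthalpy at ωB97M-V/def2-TZVP//B3LYP-D3(BJ)/def2-SVP in the gas phase. The barrier, counted from the separated molecules, moves by 0.4 kcal/mol when enthalpy takes the place of electronic energy at B3LYP-D3(BJ)/def2-SVP in the gas phase: the two values count as about the same.

Then free energy. I arrive at a 30.9 kcal/mol barrier above the separated molecules, in free energy (harmonic, 1 atm) at ωB97M-V/def2-TZVP//B3LYP-D3(BJ)/def2-SVP in the gas phase. The barrier, counted from the separated molecules, rises by 12.1 kcal/mol when free energy (harmonic, 1 atm) takes the place of electronic energy at B3LYP-D3(BJ)/def2-SVP in the gas phase.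

I turn to the low modes. Their treatment brings a 32.4 kcal/mol barrier above the separated molecules, in free energy (low modes after Grimme, 1 atm) at ωB97M-V/def2-TZVP//B3LYP-D3(BJ)/def2-SVP in the gas phase.

The standard state is the reference concentration or pressure at which every species in a free energy is counted. Changing that reference, I get a 29.0 kcal/mol barrier above the separated molecules, in free energy (harmonic, 1 M) at ωB97M-V/def2-TZVP//B3LYP-D3(BJ)/def2-SVP in the gas phase. Changing both, I get a 30.5 kcal/mol barrier above the separated molecules, in free energy (low modes after Grimme, 1 M) at ωB97M-V/def2-TZVP//B3LYP-D3(BJ)/def2-SVP in the gas phase.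

I keep the geometries and vary the level. The barrier in electronic energy above the separated molecules in the gas phase, always with the saddle point and the minima on both sides as optimised at B3LYP-D3(BJ)/def2-SVP, comes to 12.8 kcal/mol at B3LYP-D3(BJ)/def2-SVP, 16.4 kcal/mol at B3LYP-D3(BJ)/def2-TZVP, 18.7 kcal/mol at M06-2X/6-311+G(d,p), 21.3 kcal/mol at M06-2X/def2-TZVP and 18.8 kcal/mol at ωB97M-V/def2-TZVP. I set each against the level of the geometries. Going from B3LYP-D3(BJ)/def2-SVP to B3LYP-D3(BJ)/def2-TZVP//B3LYP-D3(BJ)/def2-SVP, in electronic energy in the gas phase, raises the barrier, counted from the separated molecules, by 3.6 kcal/mol. Likewise, going from B3LYP-D3(BJ)/def2-SVP to M06-2X/6-311+G(d,p)//B3LYP-D3(BJ)/def2-SVP, in electronic energy in the gas phase, raises the barrier, counted from the separated molecules, by 5.9 kcal/mol. Then, going from B3LYP-D3(BJ)/def2-SVP to M06-2X/def2-TZVP//B3LYP-D3(BJ)/def2-SVP, in electronic energy in the gas phase, raises the barrier, counted from the separated molecules, by 8.5 kcal/mol.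

Last, I ask where the step leads. I find a reaction energy that comes to -69.8 kcal/mol between the minima at the two ends of the path, in electronic energy at ωB97M-V/def2-TZVP//B3LYP-D3(BJ)/def2-SVP in the gas phase. I also note a reaction energy that comes to -68.7 kcal/mol between the minima at the two ends of the path, in electronic energy at B3LYP-D3(BJ)/def2-SVP in the gas phase. The path's two sides give a reaction energy that comes to -74.8 kcal/mol between the separate, relaxed molecules of the two sides, in electronic energy at ωB97M-V/def2-TZVP//B3LYP-D3(BJ)/def2-SVP in the gas phase. The blind forecast of -62.0 kcal/mol for the reaction energy in electronic energy between the separate, relaxed molecules of the two sides at ωB97M-V/def2-TZVP//B3LYP-D3(BJ)/def2-SVP in the gas phase came out 12.8 kcal/mol too high.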